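`CC[C@@]1(C=O)C[C@@H:8]2[C:1](=O)[O:2][C@H:5]1[CH:3]=[CH:4]2>>O=[C:1]=[O:2].CC[C@@]1(C=O)C[CH:8]=[CH:4][CH:3]=[CH:5]1`

`O=C[C@@]1(Br)C[C@H:8]2[C:1](=O)[O:2][C@@H:5]1[CH:3]=[CH:4]2>>O=[C:1]=[O:2].O=C[C@@]1(Br)C[CH:8]=[CH:4][CH:3]=[CH:5]1`

Each of the two reactions drawn here, read from left to right, is a retro-Diels-Alder loss of carbon dioxide from the bicyclic adduct of a 2-pyrone and an alkene.

Same in the ethyl member and the bromo member: the reactant is a bicyclic lactone with two bridgehead carbons, C8 and C5, joined by three two-atom bridges. One bridge is the lactone link, C1 with its carbonyl oxygen, then O2. Another is the alkene, C3 and C4. The remaining one is a methylene on C8 and, on C5, a ring carbon with no hydrogen, which carries a formyl group in each member. Two bonds break, C8-C1 and C5-O2, and no new connection between atoms forms. In the remaining ring, C8-C4 and C3-C5 each rise to a double bond, and C4-C3 drops to a single bond. The products are carbon dioxide, built from C1, O2 and the carbonyl oxygen, with O2-C1 rising to a double bond, and a six-membered ring with two adjacent double bonds. The one changed group shares that hydrogen-free ring carbon with the formyl group: an ethyl group in the ethyl member, a bromine atom in the bromo member. It stands next to a reacting atom: its ring carbon is bonded to C5, and that carbon keeps all four of its bonds.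

The zero of both barriers is the reactant at its lowest located minimum; one set of geometries, from B3LYP-D3(BJ)/def2-SVP, serves both kinds of energy, and the harmonic frequencies come from there too; the numbers compared are barriers at B3LYP-D3(BJ)/def2-SVP in the gas phase; no lower barrier is named where the two lie within 1.0 kcal/mol; the zero-point-corrected energy is the electronic energy plus the zero-point energy of the harmonic vibrations.

In electronic energy the barrier is 31.9 kcal/mol for the ethyl member and 30.5 kcal/mol for the bromo member; the gap is 1.4 kcal/mol, and the lower barrier is the bromo member's.

In the zero-point-corrected energy the calculation gives 29.4 kcal/mol for the ethyl member and 28.0 kcal/mol for the bromo member; between the two lies a gap of 1.4 kcal/mol, the bromo member being the lower.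

The change from electronic energy to the zero-point-corrected energy moves the ethyl member's barrier by -2.5 kcal/mol and the bromo member's by -2.5 kcal/mol: taken as the bromo member's barrier less the ethyl member's, the gap is -1.4 kcal/mol before the change and after, the same to the tenth.

For the 115 pairs counted in this class, which 117 reactions make up, the same change of the kind of energy moves a barrier by 2.6 kcal/mol in the median and a pair's gap by 0.1 kcal/mol, sizes without sign; eight of ten gaps move by 0.1 kcal/mol or less; of the 26 pairs whose gap is called in electronic energy, the order in the zero-point-corrected energy is the same in 24, the reverse in none and too close to call in 2; this pair is among those counted.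

With a further pair of the class in view, the gap in the zero-point-corrected energy is estimated as the gap in electronic energy, plus or minus 0.1 kcal/mol in eight cases of ten; the barriers themselves move at least twice as far: 2.6 kcal/mol in the median against 0.1 kcal/mol; none of these numbers says how accurate the harmonic treatment is.

This pair's own move of the gap, 0.0 kcal/mol, lies within the 0.1 kcal/mol that covers eight cases of ten; the bromo member has the lower barrier in electronic energy and in the zero-point-corrected energy alike: the order holds.

How often such an estimate holds was counted on some computed cases of the class; for further cases it may hold less often.

With the geometries unchanged, a better level, ωB97M-V/def2-TZVP, gives electronic barriers of 38.9 kcal/mol for the ethyl member and 38.5 kcal/mol for the bromo member. By those values the two barriers are too close to rank. With zero-point energy, by the same corrections as above, they become 36.4 kcal/mol for the ethyl member and 36.0 kcal/mol for the bromo member, so there the two barriers are too close to rank.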